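In `Cl[C:3](=[CH2:4])[CH:2]=[O:7].C1C[CH:1]=[CH:9]1>>Cl[C:3]1=[CH:2][O:7][C@@H:1]2CC[C@@H:9]2[CH2:4]1`, the bonds to be made are C4-C9 and O7-C1.

The step drawn here, read from left to right, is a hetero-Diels-Alder reaction of a heterodiene with an alkene.

What are the two molecules? The heterodiene `[CH2:4]=[C:3](Cl)[CH:2]=[O:7]` is an open chain of four heavy atoms, running C4, C3, C2, O7, with double bonds at C4-C3 and C2-O7 and a single bond at C3-C2. C4 is a methylene end. C3 carries the chlorine, the one substituent on the chain. C2 carries one hydrogen, and O7 is the carbonyl oxygen. The alkene `[CH:1]1=[CH:9]CC1` is cyclobutene, a ring of four carbons. Its double bond joins C1 and C9, each of which carries one hydrogen, and the other two ring atoms are methylene groups.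

Which end of the chain meets which alkene carbon? The methylene end C4 meets C9, and the oxygen O7 meets C1.

What becomes of the bonds already there? C4-C3 drops to a single bond. C2-O7 drops to a single bond. C9-C1 drops to a single bond. C3-C2 rises to a double bond. Nothing is cut off from either molecule, and every atom of both ends up in one product.

What shape do the reacting atoms take at the saddle point? There C1, C9, C4, C3, C2 and O7 form a ring of six atoms, and the transition state is exo.

What is new in the product `Cl[C:3]1=[CH:2][O:7][C@@H:1]2CC[C@@H:9]2[CH2:4]1`? A six-membered ring holding one oxygen now shares C9-C1 with the four-membered ring. C3 bears the chlorine and a double bond to C2, C2 bears its hydrogen and O7, C4 is a methylene group bonded to C9, and C1 bears O7.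

Both barriers are electronic energies in the gas phase, counted from the separated molecules, on geometries from B3LYP-D3(BJ)/def2-SVP. From B3LYP-D3(BJ)/def2-SVP to B3LYP-D3(BJ)/def2-TZVP this step's barrier goes from 12.9 kcal/mol to 15.9 kcal/mol: by +3.0 kcal/mol. For that change the class's median is +3.8 kcal/mol over 153 steps computed alike; eight of ten lie between +3.0 kcal/mol and +4.5 kcal/mol; this step lies at the lower edge of that span. In eight of ten or more of these steps the class's median, added to the barrier at B3LYP-D3(BJ)/def2-SVP, gave the barrier at B3LYP-D3(BJ)/def2-TZVP to within 0.8 kcal/mol: on a next step of the class computed alike allow for that much. For this step too the sum came within the allowance: 16.7 kcal/mol, 0.8 kcal/mol from its barrier at B3LYP-D3(BJ)/def2-TZVP; taken as it is, the barrier at B3LYP-D3(BJ)/def2-SVP misses that at B3LYP-D3(BJ)/def2-TZVP by 3.0 kcal/mol; this step is one of the 153 steps counted.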